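`O=[C:4]1[CH:2]=[CH:9][C@:6]1(F)C(F)(F)F`

What is the barrier of this step in each of two calculations on one set of geometries, and where does it stand among the steps of its class?

C6 carries a fluorine atom and a trifluoromethyl group, C4 carries the carbonyl oxygen, and C2 and C9 carry one hydrogen each, in the reaction `O=[C:4]1[CH:2]=[CH:9][C@:6]1(F)C(F)(F)F>>O=[C:4]=[CH:2]/[CH:9]=[C:6](\F)C(F)(F)F`. The step drawn here, read from left to right, is an electrocyclic ring opening of a cyclobutenone to a vinylketene.

The reactant is a four-membered ring of carbon atoms: C4 is bonded to C2, C2 to C9, C9 to C6, and C6 back to C4. C2 and C9 share the ring's carbon-carbon double bond, and C4 holds the carbon-oxygen double bond. C6 is the one saturated ring atom, flanked by the carbonyl carbon C4 and the alkene carbon C9; with the fluorine and the trifluoromethyl group it has four different substituents, and the drawing gives it a defined configuration. Reactant and product hold the same atoms, and no new pair of atoms becomes bonded. C4-C6 breaks, and this is the one bond that is lost. C4-C2 rises to a double bond. C9-C6 rises to a double bond. C2-C9 drops to a single bond. The carbon-oxygen double bond stays as drawn, and the fluorine and the trifluoromethyl group stay on C6. The product is an open chain running C4, C2, C9, C6 with a ketene unit at one end: C4 now bears the oxygen and a double bond to C2, and C6 bears the fluorine, the trifluoromethyl group and a double bond to C9.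

Geometries from B3LYP-D3(BJ)/def2-SVP; on them electronic energies in the gas phase, barriers from the reactant at its lowest located minimum. The barrier of this step: 31.9 kcal/mol at B3LYP-D3(BJ)/def2-SVP; 30.3 kcal/mol at B3LYP-D3(BJ)/def2-TZVP; the move, -1.6 kcal/mol. The class's own record, 578 steps computed alike: a median move of -1.3 kcal/mol, eight of ten from -2.1 kcal/mol to -0.7 kcal/mol: this step lies inside that span. A next step of this class computed alike: its barrier at B3LYP-D3(BJ)/def2-SVP plus the class's median, give or take 0.8 kcal/mol, is what to expect at B3LYP-D3(BJ)/def2-TZVP: it held in eight of ten or more of these steps. On this step itself 31.9 kcal/mol with the median added gives 30.6 kcal/mol, 0.3 kcal/mol from the 30.3 kcal/mol at B3LYP-D3(BJ)/def2-TZVP: within that allowance.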